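Note to self on this pair. Both molecules, `C[C@@H]([c:3]1[n:6][s:4][c:1](=O)[o:2]1)C1CC1` and `COC(OC)[C@H](C)[c:3]1[n:6][s:4][c:1](=O)[o:2]1`, carry the same five-membered ring: O2, C1 with its carbonyl oxygen, S4, N6 and C3. C3 is the ring carbon between O2 and N6, and it holds the side chain. The side chain starts at a saturated carbon with a methyl group and a hydrogen. The third group on that carbon is the one change: cyclopropyl in one member, dimethoxymethyl in the other. That group stands on no reacting atom and next to none; the saturated carbon lies between it and C3.

The step to keep in mind: `C[C@H](C1CC1)[c:3]1[n:6][s:4][c:1](=O)[o:2]1>>C[C@H](C1CC1)[C:3]#[N+:6][S-:4].O=[C:1]=[O:2]`. Two ring bonds break, C3-O2 and S4-C1. C1 leaves with O2 and the carbonyl oxygen as carbon dioxide, and C1-O2 rises to a double bond. C3, N6 and S4 stay joined in the other product, with a triple bond drawn between C3 and N6.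

The forecaster reasoned that neither group was conjugated with the ring. It expected any influence on the breaking bonds to pass through the saturated carbon alone. The forecaster thought the cyclopropyl group would be a weak donor toward the forming nitrile carbon. It expected the two oxygens of the dimethoxymethyl group to withdraw slightly by induction. It expected the cyclopropyl member to sit marginally below the other. It concluded that the gap would be small and that the two barriers would count as the same.

Barriers are counted from the reactant at its lowest located minimum; unless something else is named they are given in electronic energy, in the gas phase, at ωB97M-V/def2-TZVP//B3LYP-D3(BJ)/def2-SVP. The blind forecast that the two barriers would come out about the same does not hold: the barrier in electronic energy above the reactant at its lowest located minimum at ωB97M-V/def2-TZVP//B3LYP-D3(BJ)/def2-SVP in the gas phase for the cyclopropyl member, 39.0 kcal/mol, is higher than that for the dimethoxymethyl member, 37.4 kcal/mol. As for the size of the gap, the blind forecast of 0.5 kcal/mol for the gap between the two barriers in electronic energy above the reactant at its lowest located minimum at ωB97M-V/def2-TZVP//B3LYP-D3(BJ)/def2-SVP in the gas phase came out 1.1 kcal/mol too small. Computed across the pair, the barrier in electronic energy above the reactant at its lowest located minimum at ωB97M-V/def2-TZVP//B3LYP-D3(BJ)/def2-SVP in the gas phase of the cyclopropyl member lies 1.6 kcal/mol above that of the dimethoxymethyl member.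

Now each transition state. The bond orders are of Wiberg's kind, in the IAO basis and the charges are IAO charges, at B3LYP-D3(BJ)/def2-SVP. The saturated carbon is joined to C3. The bond to ask about next is C3-O2, then S4-C1, then the charges on C3, S4, C1 and O2. The two members are about the same in the C3-O2 distance, the S4-C1 distance, the charge on C3, the charge on S4, the charge on C1 and the charge on O2, all at the transition state.

Now the two breaking bonds within each member: at the transition state of the cyclopropyl member, S4-C1 is less advanced than C3-O2. Likewise, at the transition state of the dimethoxymethyl member, S4-C1 is less advanced than C3-O2. Where on the path do these saddle points stand? The transition state is late in both members. And where does the step end? The reaction energy in electronic energy between the separate, relaxed molecules of the two sides at ωB97M-V/def2-TZVP//B3LYP-D3(BJ)/def2-SVP in the gas phase for the dimethoxymethyl member, 21.3 kcal/mol, and that for the cyclopropyl member, 22.0 kcal/mol, are about the same.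

And the pair once more at the geometry's own level: the barrier in electronic energy above the reactant at its lowest located minimum at B3LYP-D3(BJ)/def2-SVP in the gas phase for the cyclopropyl member, 32.5 kcal/mol, is higher than that for the dimethoxymethyl member, 31.0 kcal/mol.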